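`FC(F)(F)[C:4]#[N+:1][S-:9].COC[C:3]#[N:5]`

The bonds in play are C4-N5, S9-C3, C4-N1 and N5-C3, all of them in this drawing: `FC(F)(F)[C:4]#[N+:1][S-:9].COC[C:3]#[N:5]>>COC[c:3]1[s:9][n:1][c:4](C(F)(F)F)[n:5]1`. The step drawn here, read from left to right, is a 1,3-dipolar cycloaddition of a nitrile sulfide to a cyano group.

The left side holds two molecules. The nitrile sulfide `FC(F)(F)[C:4]#[N+:1][S-:9]` is a chain of three atoms, C4, N1 and S9, with a triple bond C4-N1, a formal positive charge on N1 and a formal negative charge on S9. Its partner `COC[C:3]#[N:5]` is methoxyacetonitrile, whose cyano group is the triple bond N5-C3. The right side holds one molecule, `COC[c:3]1[n:5][c:4](C(F)(F)F)[n:1][s:9]1`, a five-membered ring made of S9, N1, C4, N5 and C3, and it carries zero formal charges.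

Two bonds form. The new bond C4-N5 joins the carbon end of the nitrile sulfide to the cyano nitrogen. The new bond S9-C3 joins the sulfur end to the cyano carbon. These two bonds close the ring. On the right side, C4-N1 and N5-C3 are ring bonds. The formal charges on N1 and S9 are gone as well.

Two of the reacting atoms bear a substituent. C4 carries the trifluoromethyl group, and C3 carries the methoxymethyl group, attached through its methylene carbon. S9 and N5 are the chain end and the cyano end, each bare on the left side.

Both reaction energies are differences between the separate, relaxed molecules of the two sides, product side less reactant side; the class is one in which two molecules become one; geometries, harmonic frequencies and energies are all computed at B3LYP-D3(BJ)/def2-SVP in the gas phase. This step has an electronic reaction energy of -61.5 kcal/mol; with zero-point energy it stands at -58.1 kcal/mol: a correction of +3.4 kcal/mol. Every vibration keeps some energy even at absolute zero, its zero-point energy; one molecule made from two has more vibrations than the two had together. Taking every class together, over 22,029 computed steps in which two molecules become one, none larger than 28 non-hydrogen atoms, the median of the corrections is +4.5 kcal/mol and four in five fall between +3.4 kcal/mol and +5.6 kcal/mol; a step of an unknown class can go by this: add 4.5 kcal/mol to its electronic reaction energy, give or take 1.1 kcal/mol. That margin comes from the classes counted, most of them cycloadditions, and holds less often outside them. The 61 steps counted for this class have their median correction at +3.7 kcal/mol, and four in five of the corrections lie between +3.4 kcal/mol and +4.9 kcal/mol; this step's own correction lies at the lower end of that range. With the class known, add 3.7 kcal/mol to a further step's electronic reaction energy to get the one with zero-point energy, with a margin of 1.2 kcal/mol, as far as that range reaches from the median; the margins told here describe the correction's spread, not the reaction energy's accuracy. On this step, by the count of molecules alone, -61.5 kcal/mol plus 4.5 kcal/mol gives -57.0 kcal/mol, 1.1 kcal/mol from the computed -58.1 kcal/mol: inside the count's margin of 1.1 kcal/mol. With the class known, -61.5 kcal/mol plus 3.7 kcal/mol comes to -57.8 kcal/mol, which leaves 0.3 kcal/mol to the computed -58.1 kcal/mol, inside the class's margin of 1.2 kcal/mol; of the two the class's rule lands nearer.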